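`C/[N:4]=[N+:1](\C)[N-:7]C(=O)C(F)(F)F.Br[C:9]#[CH:2]>>C[N:4]1[N:1](C)[N:7](C(=O)C(F)(F)F)[CH:2]=[C:9]1Br`

`C/[N:4]=[N+:1](\C)[N-:7]c1c(F)c(F)c(F)c(F)c1F.Br[C:9]#[CH:2]>>C[N:4]1[N:1](C)[N:7](c2c(F)c(F)c(F)c(F)c2F)[CH:2]=[C:9]1Br`

The two reactions shown share their class: either one, taken from left to right as drawn, is a 1,3-dipolar cycloaddition of an azimine to an alkyne.

In the trifluoroacetyl member and the pentafluorophenyl member alike, the left-hand side holds bromoethyne, whose atoms C9 and C2 share a triple bond, with bromine on C9 and hydrogen on C2. Beside it stands an open chain of three nitrogen atoms, N4, N1 and N7. N4 and N1 each carry a methyl group; N4-N1 is drawn as a double bond, N1 bears a formal positive charge, and N7 bears a formal negative charge. Each right-hand side is one neutral molecule, a five-membered ring running through N4, N1, N7, C2 and C9. Two bonds are new there: N4-C9 and N7-C2. N4-N1 drops to a single bond, and C9-C2 becomes a double bond. No pair of atoms bonded on the left-hand side has come apart, and the formal charges on N1 and N7 are gone. The one changed group stands directly on N7, an atom that gains a new bond. In the trifluoroacetyl member, N7 bears the carbonyl carbon of the trifluoroacetyl group; in the pentafluorophenyl member, N7 bears a ring carbon of the pentafluorophenyl group, whose six-membered ring carries five fluorine atoms. Each group has this place on both sides of its reaction, and on the right-hand side its neighbours on the five-membered ring are C2 and N1, both bonded to N7.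

Right-hand side less left-hand side, taken between the separate, relaxed molecules of the two sides: that is either member's reaction energy; two reaction energies within 1.0 kcal/mol of each other are too close to call; otherwise the more negative one is named as the lower; structures are not part of the comparison: reactants and products are those optimised at B3LYP-D3(BJ)/def2-SVP for both levels; only the level changes; the reaction energies stay electronic and in the gas phase.

Taken at B3LYP-D3(BJ)/def2-SVP, the reaction energy is -69.0 kcal/mol in the trifluoroacetyl member's case and -58.0 kcal/mol in the pentafluorophenyl member's: a difference of 11.0 kcal/mol, and the trifluoroacetyl member lies lower.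

The reaction energies at B3LYP-D3(BJ)/def2-TZVP are -58.9 kcal/mol (the trifluoroacetyl member) and -48.8 kcal/mol (the pentafluorophenyl member); the difference comes to 10.1 kcal/mol, and the lower value belongs to the trifluoroacetyl member.

On paper, the pentafluorophenyl member's reaction forwards and the trifluoroacetyl member's backwards add up to an exchange, whose energy is the pentafluorophenyl member's reaction energy less the trifluoroacetyl member's.

The trifluoroacetyl member's reaction energy shifts by +10.1 kcal/mol between B3LYP-D3(BJ)/def2-SVP and B3LYP-D3(BJ)/def2-TZVP; the pentafluorophenyl member's shifts by +9.2 kcal/mol; the difference was +11.0 kcal/mol and becomes +10.1 kcal/mol: a change of 0.9 kcal/mol.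

For 570 pairs from 377 reactions of the class, the median sizes are 9.5 kcal/mol for the shift of a reaction energy and 1.1 kcal/mol for the change of a difference; in eight pairs out of ten the change stays at 1.8 kcal/mol or less; a lower member can be named at B3LYP-D3(BJ)/def2-SVP in 447 pairs: at B3LYP-D3(BJ)/def2-TZVP the same member is lower in 411, the other in none, and the call is too close in 36; this pair was itself counted.

If a further pair from the class is to be judged, the difference at B3LYP-D3(BJ)/def2-TZVP can be put equal to the one at B3LYP-D3(BJ)/def2-SVP, a rule that is off by 1.8 kcal/mol or less eight times out of ten; the lower member stays the lower in 411 of 447 pairs that can be ranked; one reaction energy alone shifts by 9.5 kcal/mol in the median, at least double the 1.1 kcal/mol of a difference; the accuracy of either level is not what these counts test.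

The rule, applied to this pair, misses by 0.9 kcal/mol, within the 1.8 kcal/mol allowed; at B3LYP-D3(BJ)/def2-SVP as at B3LYP-D3(BJ)/def2-TZVP, the lower reaction energy belongs to the trifluoroacetyl member.

How often such an estimate holds was counted on some computed cases of the class; for further cases it may hold less often.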